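As drawn, `Cl[c:8]1o[cH:9][cH:2][cH:3]1` is a five-membered ring of four carbons and one oxygen, and its chlorine stands on C8, one of the two carbons next to the oxygen. The other, C9, bears a hydrogen. In `O=C1C=C(F)C(=O)[CH:7]=[CH:4]1` the atoms C7 and C4 are joined by a double bond and each is attached to a carbonyl carbon, while the fluorine stands on the other ring double bond, away from the reacting carbons. On the way to `O=C1C=C(F)C(=O)[C@H:7]2[C@:8]3(Cl)O[C@@H:9]([CH:2]=[CH:3]3)[C@@H:4]12` the bonds C8-C7 and C9-C4 form, C7-C4 drops to a single bond, and C3-C2 rises to a double bond. The reacting atoms form a ring of six at the endo transition state.

The forecaster reasoned that the five-membered ring would give up its cyclic stabilisation. It expected the chlorine on C8 to make that ring a poorer partner, and it expected this to add to the barrier. The fluorine was thought to make the quinone a stronger acceptor, which should partly compensate. For the reaction energy, the forecaster argued that the gain from two new carbon-carbon bonds would be offset by what the five-membered ring gives up and by the cost of the bridged product.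

The convention comes before any energy: barriers are counted from the separated molecules; unless something else is named they are given in electronic energy, in the gas phase, at ωB97M-V/def2-TZVP//B3LYP-D3(BJ)/def2-SVP. For this saddle point the calculation gives a 13.7 kcal/mol barrier in electronic energy above the separated molecules at ωB97M-V/def2-TZVP//B3LYP-D3(BJ)/def2-SVP in the gas phase. On the height of the step, the blind forecast of 17.0 kcal/mol for the barrier in electronic energy above the separated molecules at ωB97M-V/def2-TZVP//B3LYP-D3(BJ)/def2-SVP in the gas phase came out 3.3 kcal/mol too high. The blind forecast of -13.0 kcal/mol for the reaction energy in electronic energy between the separate, relaxed molecules of the two sides at ωB97M-V/def2-TZVP//B3LYP-D3(BJ)/def2-SVP in the gas phase came out 1.0 kcal/mol too high, which counts as a hit.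

The same saddle point carries other numbers once the kind of energy is changed. As to the vibrational ground level, going from electronic energy to electronic energy with zero-point energy at B3LYP-D3(BJ)/def2-SVP in the gas phase moves the barrier, counted from the separated molecules, by 0.9 kcal/mol, which counts as about the same. With thermal terms included, going from electronic energy to enthalpy at B3LYP-D3(BJ)/def2-SVP in the gas phase moves the barrier, counted from the separated molecules, by 0.4 kcal/mol, which counts as about the same. The next kind is a different matter: going from electronic energy to free energy (harmonic, 1 atm) at B3LYP-D3(BJ)/def2-SVP in the gas phase raises the barrier, counted from the separated molecules, by 14.5 kcal/mol. In the treatment of low modes after Grimme, the entropy of each vibration lies between that of a harmonic oscillator and that of a free rotor, closer to the rotor the softer the vibration, while zero-point energy and enthalpy stay harmonic. With that treatment, going from electronic energy to free energy (low modes after Grimme, 1 atm) at B3LYP-D3(BJ)/def2-SVP in the gas phase raises the barrier, counted from the separated molecules, by 15.1 kcal/mol. Changing the standard state as well leads to a 26.9 kcal/mol barrier in free energy (low modes after Grimme, 1 M) above the separated molecules at ωB97M-V/def2-TZVP//B3LYP-D3(BJ)/def2-SVP in the gas phase.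

The level of theory is a separate choice, and with the saddle point and the minima on both sides kept as optimised at B3LYP-D3(BJ)/def2-SVP, the barrier in electronic energy above the separated molecules in the gas phase comes to 10.9 kcal/mol at B3LYP-D3(BJ)/def2-SVP, 10.4 kcal/mol at B3LYP-D3(BJ)/6-31G(d), 13.3 kcal/mol at ωB97X-D/6-311+G(d,p) and 13.7 kcal/mol at ωB97M-V/def2-TZVP. Among the continuum models, going from the gas phase to a conductor-like polarizable continuum model of acetonitrile at B3LYP-D3(BJ)/def2-SVP, in electronic energy, lowers the barrier, counted from the separated molecules, by 1.1 kcal/mol, whereas going from the gas phase to the SMD (solvation model based on density) continuum model of toluene at B3LYP-D3(BJ)/def2-SVP, in electronic energy, moves the barrier, counted from the separated molecules, by 0.2 kcal/mol, which counts as about the same.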